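What stands on the reacting atoms? In `[CH2:2]=[CH:1]/[CH:5]=[CH:4]/C(F)(F)F` the trifluoromethyl group sits on C4, at one end of the chain C4, C5, C1, C2, and the other end, C2, is a bare methylene. In `O=C1[CH:9]=[CH:8]C(=O)C(Cl)=C1` the double bond C8-C9 lies between two carbonyl carbons, one on each side, and a chlorine sits on the other ring double bond.

Which bonds change? Two bonds form, C2-C9 and C4-C8. C1-C5 rises to a double bond, while C2-C1, C5-C4 and C9-C8 each drop to a single bond. At the transition state the reacting atoms form a ring of six atoms, and the path is endo. The step drawn here, read from left to right, is a Diels-Alder reaction.

How high is the climb, and how much energy comes back? From the structures one would expect the two carbonyl groups to make C8 and C9 strongly electron-poor, and the chlorine should add a little more pull. The forecaster reasoned that the trifluoromethyl group on C4 would weaken the diene as a donor and slow the addition. The forecaster reasoned that the ring partner was activated enough to keep the step accessible. It expected a barrier pushed up by that group. The forecaster reasoned that turning two pi bonds into two new single bonds should make the step strongly exothermic. It thought the lost conjugation of C8-C9 with its carbonyls would trim that release somewhat.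

Energies are given in electronic energy at ωB97M-V/def2-TZVP//B3LYP-D3(BJ)/def2-SVP in the gas phase, unless something else is named, and a barrier is counted from the separated molecules. The calculation gives a 15.6 kcal/mol barrier in electronic energy above the separated molecules at ωB97M-V/def2-TZVP//B3LYP-D3(BJ)/def2-SVP in the gas phase. Concerning the height of the saddle point, the blind forecast of 17.0 kcal/mol for the barrier in electronic energy above the separated molecules at ωB97M-V/def2-TZVP//B3LYP-D3(BJ)/def2-SVP in the gas phase was 1.4 kcal/mol too high, which counts as a hit. The balance of the whole step stands at a -42.3 kcal/mol reaction energy in electronic energy between the separate, relaxed molecules of the two sides at ωB97M-V/def2-TZVP//B3LYP-D3(BJ)/def2-SVP in the gas phase. The blind forecast of -26.0 kcal/mol for the reaction energy in electronic energy between the separate, relaxed molecules of the two sides at ωB97M-V/def2-TZVP//B3LYP-D3(BJ)/def2-SVP in the gas phase was 16.3 kcal/mol too high.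

What becomes of that barrier as the kind of energy changes? The first stop is a 17.2 kcal/mol barrier in electronic energy with zero-point energy above the separated molecules at ωB97M-V/def2-TZVP//B3LYP-D3(BJ)/def2-SVP in the gas phase. Going from electronic energy to electronic energy with zero-point energy at B3LYP-D3(BJ)/def2-SVP in the gas phase raises the barrier, counted from the separated molecules, by 1.7 kcal/mol. Next comes a 16.4 kcal/mol barrier in enthalpy above the separated molecules at ωB97M-V/def2-TZVP//B3LYP-D3(BJ)/def2-SVP in the gas phase. Going from electronic energy to enthalpy at B3LYP-D3(BJ)/def2-SVP in the gas phase moves the barrier, counted from the separated molecules, by 0.9 kcal/mol, which counts as about the same. Free energy then stands at a 31.6 kcal/mol barrier in free energy (harmonic, 1 atm) above the separated molecules at ωB97M-V/def2-TZVP//B3LYP-D3(BJ)/def2-SVP in the gas phase. Going from electronic energy to free energy (harmonic, 1 atm) at B3LYP-D3(BJ)/def2-SVP in the gas phase raises the barrier, counted from the separated molecules, by 16.0 kcal/mol.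

What do the low modes and the standard state do? The treatment of low modes after Grimme gives each vibration an entropy between that of a harmonic oscillator and that of a free rotor, the closer to the rotor the softer the vibration, while zero-point energy and enthalpy stay harmonic. With that treatment the calculation arrives at a 32.3 kcal/mol barrier in free energy (low modes after Grimme, 1 atm) above the separated molecules at ωB97M-V/def2-TZVP//B3LYP-D3(BJ)/def2-SVP in the gas phase. The other standard state brings a 29.7 kcal/mol barrier in free energy (harmonic, 1 M) above the separated molecules at ωB97M-V/def2-TZVP//B3LYP-D3(BJ)/def2-SVP in the gas phase. Both choices at once bring a 30.4 kcal/mol barrier in free energy (low modes after Grimme, 1 M) above the separated molecules at ωB97M-V/def2-TZVP//B3LYP-D3(BJ)/def2-SVP in the gas phase.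

And the method itself, with the geometries left alone? Keeping the structures of the saddle point and of the minima on both sides as B3LYP-D3(BJ)/def2-SVP gave them, the barrier in electronic energy above the separated molecules in the gas phase is 7.9 kcal/mol at B3LYP-D3(BJ)/def2-SVP, 7.4 kcal/mol at B3LYP-D3(BJ)/6-31G(d), 10.3 kcal/mol at M06-2X/6-31G(d), 17.7 kcal/mol at ωB97X-D/def2-TZVP and 15.6 kcal/mol at ωB97M-V/def2-TZVP. Against the geometry's own level, going from B3LYP-D3(BJ)/def2-SVP to B3LYP-D3(BJ)/6-31G(d)//B3LYP-D3(BJ)/def2-SVP, in electronic energy in the gas phase, moves the barrier, counted from the separated molecules, by 0.5 kcal/mol, which counts as about the same. Going from B3LYP-D3(BJ)/def2-SVP to M06-2X/6-31G(d)//B3LYP-D3(BJ)/def2-SVP, in electronic energy in the gas phase, raises the barrier, counted from the separated molecules, by 2.4 kcal/mol. Going from B3LYP-D3(BJ)/def2-SVP to ωB97X-D/def2-TZVP//B3LYP-D3(BJ)/def2-SVP, in electronic energy in the gas phase, raises the barrier, counted from the separated molecules, by 9.8 kcal/mol.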